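`O=c1o[cH:2][c:4](Cl)[cH:6][cH:9]1.CS[C:7]#[CH:1]>>CS[C:7]1=[CH:1][C@@H:2]2OC(=O)[C@H:9]1[CH:6]=[C:4]2Cl`

`O=c1o[cH:2][c:4](C(F)(F)F)[cH:6][cH:9]1.CS[C:7]#[CH:1]>>CS[C:7]1=[CH:1][C@@H:2]2OC(=O)[C@H:9]1[CH:6]=[C:4]2C(F)(F)F`

The pair shown is made of two reactions of a single class: from left to right as drawn, a Diels-Alder reaction of a 2-pyrone with an alkyne each time.

The two reactions differ in one group: C4 of the pyrone carries a chlorine atom in the chloro member and a trifluoromethyl group in the trifluoromethyl member. On the left-hand side of each reaction stand two molecules: this pyrone, a six-membered ring with one ring oxygen and a carbonyl carbon beside it, and an alkyne whose C7 bears a methylsulfanyl group and whose C1 bears a hydrogen atom. On the right-hand side stands one molecule, a bicyclic lactone. It has two bonds that the left-hand side lacks, C9-C7 and C2-C1, and no link between two atoms is gone. C7-C1 is a triple bond on the left-hand side and a double bond on the right-hand side. In the pyrone, C4-C2 and C9-C6 are double bonds and C6-C4 is a single bond; in the lactone, C4-C2 and C9-C6 are single bonds and C6-C4 is a double bond. C2 and C9 are bridgeheads of the lactone, joined by three bridges: C1 with C7, C4 with C6, and the ring oxygen with the carbonyl carbon. The changed group stands on C4 on both sides. C4 takes no new partner, but it is an end of C4-C2 and of C6-C4, and it is bonded to C2, an end of the new bond C2-C1. From C9, an end of the new bond C9-C7, it is two bonds away, through C6.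

Which member has the lower, that is the more negative, reaction energy is said only for differences above 1.0 kcal/mol; in the solvent model no structure is relaxed again: reactants and products stand as optimised in the gas phase; the reaction energies compared are electronic ones, from the single level B3LYP-D3(BJ)/def2-SVP; right-hand side less left-hand side, taken between the separate, relaxed molecules of the two sides: that is either member's reaction energy. In the gas phase, -43.4 kcal/mol is computed as the reaction energy of the chloro member, -42.2 kcal/mol as that of the trifluoromethyl member: a difference of 1.2 kcal/mol, and the chloro member lies lower. The reaction energies in a conductor-like polarizable continuum model of toluene are -42.6 kcal/mol (the chloro member) and -41.5 kcal/mol (the trifluoromethyl member); the chloro member's reaction energy is the lower of the two, by 1.1 kcal/mol. The trifluoromethyl member's reaction energy less the chloro member's equals the energy of an exchange on paper, in which the trifluoromethyl member's reaction runs forwards and the chloro member's backwards. The shifts from the gas phase to the conductor-like model of toluene are +0.8 kcal/mol (the chloro member) and +0.7 kcal/mol (the trifluoromethyl member); the difference reads +1.2 kcal/mol in the gas phase and +1.1 kcal/mol in the conductor-like model of toluene and so changes by 0.1 kcal/mol. In this class, where 533 pairs of 315 reactions are counted, a reaction energy shifts by 1.1 kcal/mol in the median, a difference by 0.3 kcal/mol (sizes only); eight in ten differences change by 0.5 kcal/mol at most; for the 414 pairs that can be ranked in the gas phase, the ranking in the conductor-like model of toluene is the same in 395, reversed in none and too close to call in 19; this pair was itself counted. For a pair of the class that was not counted, carry the difference in the gas phase over unchanged; eight times out of ten the difference in the conductor-like model of toluene lies within 0.5 kcal/mol of that; of the 414 ranked pairs the ranking survives in 395; one reaction energy alone shifts by 1.1 kcal/mol in the median, at least double the 0.3 kcal/mol of a difference; what is measured is the change of medium, not the error of the continuum model. This pair: a change of 0.1 kcal/mol in the difference, within the 0.5 kcal/mol that covers eight pairs in ten; the chloro member stays the lower member, in the gas phase and in the conductor-like model of toluene.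

How often such an estimate holds was counted on some computed cases of the class; for further cases it may hold less often.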